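In `CCO[C:4]1=[CH:1][CH:6]=[CH:2][C:5](C)(C)[S:8]1>>CCO[C:4](/[CH:1]=[CH:6]\[CH:2]=[C:5](C)C)=[S:8]`, the reactant carries an ethoxy group on C4 and two methyl groups on C5, and these two carbons are the ring neighbours of sulfur S8. C5 is saturated and bears no hydrogen; its other ring neighbour is C2, which bears one hydrogen. C4 bears no hydrogen either; its other ring neighbour is C1, which bears one hydrogen. C6, with one hydrogen, stands between C1 and C2. The ring of the reactant has six atoms, one sulfur and five carbon, and holds two carbon-carbon double bonds, C1-C4 and C2-C6. The S8-C5 bond breaks and the ring opens to a chain. S8-C4 rises to a double bond, and S8 is now a thiocarbonyl sulfur bonded to C4 alone. C1-C4 drops to a single bond. C6-C1 rises to a double bond, drawn cis, and C2-C6 drops to a single bond. C5-C2 rises to a double bond, and C5 is now a doubly bonded carbon at the other end of the chain.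

We have computed 37 reactions of this reaction's class ourselves and counted them into a card (the numbers of one class's reactions, counted together); as drawn, each of them is a six-electron ring opening of a 2H-thiopyran, in which the bond from sulfur to the saturated ring carbon breaks, to an open-chain thiocarbonyl compound with a cis middle double bond; these reactions all start from 2,2-dimethyl-2H-thiopyran, a 2,2-dimethyl-2H-thiopyran with one further group at position 3, 4, 5 or 6, or a 2H-thiopyran whose only group stands at position 6. At ωB97M-V/def2-TZVP//B3LYP-D3(BJ)/def2-SVP in the gas phase, all energies are electronic; a barrier counts from the minimum at the reactant end of the path. Eight of ten barriers of the card lie between 30.2 kcal/mol and 32.4 kcal/mol; the median is 31.6 kcal/mol. The card's test on itself: each member is left out in turn and given the median of the others; the mean absolute error is 1.2 kcal/mol, and 89% of the estimates lie within two kcal/mol. Left out in its turn, this reaction is given 31.6 kcal/mol. The calculation on this reaction itself puts the barrier at 23.0 kcal/mol. Held against the range that eight in ten of the card's barriers fill, this barrier lies under its lower end. Estimate and calculation lie 8.6 kcal/mol apart, the estimate too high; on the mean the card errs by 1.2 kcal/mol, so this miss is the larger. At the saddle point, S8-C5: between 2.61 Å and 2.70 Å in eight of ten of the card's reactions, 2.65 Å by the card's estimate, 2.46 Å in the calculation.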